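Start from the structures as drawn: `C[CH:7]=[N+:9]=[N-:6].C[C:2](C)=[N:1]CC#N>>C[C@@H:7]1[N:9]=[N:6][N:1](CC#N)[C:2]1(C)C`. C7 carries one methyl group and one hydrogen and stands next to N9, with N6 at the end of the chain. C2 carries two methyl groups, and its neighbour N1 carries a cyanomethyl group. C7-C2 and N6-N1 form, C2-N1 and C7-N9 each drop to a single bond, and C7, N9, N6, N1 and C2 make up a ring of five atoms in the product.

As drawn, from left to right, this step is a 1,3-dipolar cycloaddition of a diazo compound to an imine.

What has to be known before anyone quotes the barrier of this step? Which energy is meant, and where does the count start? One convention has to be fixed: unless something else is named, an energy here is an electronic energy at ωB97M-V/def2-TZVP on geometries from B3LYP-D3(BJ)/def2-SVP in the gas phase, and a barrier is counted from the separated molecules. On that footing the step has a 16.2 kcal/mol barrier in electronic energy above the separated molecules at ωB97M-V/def2-TZVP//B3LYP-D3(BJ)/def2-SVP in the gas phase.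

Is the bare electronic energy enough? The vibrations have yet to enter, and the zero-point term brings an 18.5 kcal/mol barrier in electronic energy with zero-point energy above the separated molecules at ωB97M-V/def2-TZVP//B3LYP-D3(BJ)/def2-SVP in the gas phase. The next kind of energy gives a 17.2 kcal/mol barrier in enthalpy above the separated molecules at ωB97M-V/def2-TZVP//B3LYP-D3(BJ)/def2-SVP in the gas phase.

The free energy of activation is the difference in free energy between the saddle point and the starting state, at a given temperature and standard state. With every vibration treated as harmonic, the calculation arrives at a 33.1 kcal/mol barrier in free energy (harmonic, 1 atm) above the separated molecules at ωB97M-V/def2-TZVP//B3LYP-D3(BJ)/def2-SVP in the gas phase.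

How much hangs on the low modes? Their treatment after Grimme gives a 32.7 kcal/mol barrier in free energy (low modes after Grimme, 1 atm) above the separated molecules at ωB97M-V/def2-TZVP//B3LYP-D3(BJ)/def2-SVP in the gas phase.

And what of the standard state? The harmonic figure turns into a 31.2 kcal/mol barrier in free energy (harmonic, 1 M) above the separated molecules at ωB97M-V/def2-TZVP//B3LYP-D3(BJ)/def2-SVP in the gas phase, and the figure after Grimme turns into a 30.9 kcal/mol barrier in free energy (low modes after Grimme, 1 M) above the separated molecules at ωB97M-V/def2-TZVP//B3LYP-D3(BJ)/def2-SVP in the gas phase.

From where is the barrier counted? How far apart do the two zeros lie? Counted from the complex of the two partners the barrier in electronic energy at B3LYP-D3(BJ)/def2-SVP in the gas phase is 6.9 kcal/mol higher than counted from the separated molecules. Keep basis-set superposition in mind: with a double-zeta basis, partners that sit close use each other's basis functions, so the complex and the saddle point both come out a few kcal/mol too low relative to the separated molecules.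

What remains of the climb once the count begins at the complex? From there the step has a 21.1 kcal/mol barrier in electronic energy above the complex of the two partners at ωB97M-V/def2-TZVP//B3LYP-D3(BJ)/def2-SVP in the gas phase. In the free energy after Grimme, the same zero gives a 25.1 kcal/mol barrier in free energy (low modes after Grimme, 1 atm) above the complex of the two partners at ωB97M-V/def2-TZVP//B3LYP-D3(BJ)/def2-SVP in the gas phase.

Where does the step lead? The step has a -23.6 kcal/mol reaction energy in electronic energy between the minima at the two ends of the path at ωB97M-V/def2-TZVP//B3LYP-D3(BJ)/def2-SVP in the gas phase. It also has a -19.3 kcal/mol reaction energy in electronic energy between the minima at the two ends of the path at B3LYP-D3(BJ)/def2-SVP in the gas phase.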